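`[CH3:8][OH:4].FC(F)(F)[C:1](C1CC1)=[O:3]`

Question: how far along its path does the saddle point of this step lie, how does that go with the reaction energy, and does this step go with its class?

The drawn structures give the groups at once. C1 is a carbonyl carbon: it bears a trifluoromethyl group and a cyclopropyl group, and its double bond runs to O3. The three fluorines sit on the carbon next to C1, and the cyclopropyl group is joined through one ring carbon, also next to C1. C8 is the carbon of methanol: it bears H8, two other hydrogens and O4, and O4 bears H4. The whole reaction as drawn is `[CH3:8][OH:4].FC(F)(F)[C:1](C1CC1)=[O:3]>>[CH2:8]=[O:4].FC(F)(F)[C@H:1](C1CC1)[OH:3]`. The step drawn here, read from left to right, is an uncatalysed transfer of two hydrogens from an alcohol to a carbonyl group.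

On the left stand methanol and cyclopropyl trifluoromethyl ketone; on the right stand formaldehyde and the secondary alcohol that carries the trifluoromethyl and cyclopropyl groups on C1. Two bonds form, H8-C1 and H4-O3. Two bonds break, H8-C8 and O4-H4. H8 thus moves from C8 to C1, and H4 moves from O4 to O3. Both hydrogens that move end on the atoms of the former carbonyl group: H8 on its carbon, H4 on its oxygen. In the same step C1-O3 drops to a single bond and C8-O4 rises to a double bond. The drawn carbon-oxygen double bond therefore stands at C1 on the left and at C8 on the right. C8 and O4 become the carbonyl group of formaldehyde.

C1 goes from three neighbours to four: the trifluoromethyl carbon, the ring carbon, O3 and H8. These four differ, and the product is drawn with one configuration at C1. C8 goes from four neighbours to three: O4 and the two hydrogens that stay on it. O3 goes from one neighbour to two, C1 and H4, and O4 goes from two neighbours to one, C8. The cyclopropyl group is a three-membered carbon ring, drawn the same on both sides. The trifluoromethyl group is also drawn the same on both sides.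

Energies are electronic, at B3LYP-D3(BJ)/def2-SVP in the gas phase, counted from the complex of the two partners; how far a bond has come means the share made of its change in Wiberg bond order between the path's two ends. 31.1 kcal/mol up to the saddle point, +3.4 kcal/mol from end to end of the path. The saddle point has H8-C1 at 1.34 Å (bond order 0.46), H4-O3 at 1.19 Å (bond order 0.44), H8-C8 at 1.35 Å (bond order 0.46) and O4-H4 at 1.19 Å (bond order 0.43). There the four forming and breaking bonds have come 52% of their way on the mean; in its class, 133 steps computed alike, the median is 51% and eight of ten lie between 48% and 53%: this step lies at the upper edge of that span, within a point of its end. Of these steps the half with a reaction energy of +6.0 kcal/mol or under has its saddle points at a median of 50%, the other half at 52%: in this class the bonds have come less far at the saddle points of the less uphill steps; this step is of the less uphill half. Three classes, computed alike and ordered by their median reaction energies, each with that median and, behind it, the median of how far the bonds have come at its saddle points: a gas-phase insertion of a singlet carbene into the O-H bond of a single alcohol molecule, 86 steps: -65.5 kcal/mol, 48%; a 1,3-dipolar cycloaddition of a nitrone to a nitrile, 68 steps: -16.6 kcal/mol, 40%; this step's class, 133 steps: +6.0 kcal/mol, 51%. Eight of ten or more of the steps of this step's class keep within 3 points of its median; allow for as much on a next step of the class; less far the less uphill that next step is.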